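Begin at the reactant end of the path, before any bond has started to change, with the reaction as drawn: `O=[S@@:9]1[O:3][CH2:5][CH:7]=[CH:1][C@H:4]1C1CCC1>>O=[S:9]=[O:3].C1CC(/[CH:4]=[CH:1]/[CH:7]=[CH2:5])C1`. As drawn, from left to right, this step is a retro-hetero-Diels-Alder loss of sulfur dioxide from a sultine to a diene.

Look at the left side, the sultine `O=[S@@:9]1[O:3][CH2:5][CH:7]=[CH:1][C@H:4]1C1CCC1`. What do you have in front of you? A six-membered ring, and you can walk round it atom by atom. S9 carries a doubly bonded oxygen outside the ring and is joined to the ring oxygen O3. O3 is joined to the methylene carbon C5, and C5 is joined to C7. C7 and C1 share the carbon-carbon double bond of the ring. C1 is joined to C4, and C4 closes the ring at S9.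

What sits on the reacting atoms? C4 bears one hydrogen and a cyclobutyl group, and C4 is the one ring carbon with a substituent. C5 bears two hydrogens, while C7 and C1 bear one hydrogen each. S9 and C4 are both drawn as stereocentres. No bond of the cyclobutyl ring changes as drawn.

Which bonds go? Two bonds break: C4-S9 and C5-O3. The drawing has no bond that forms between atoms not already joined.

What becomes of the atoms left behind? On the sulfur side, O3-S9 rises to a double bond, and S9 departs with its two oxygens as sulfur dioxide, `O=S=O`. On the carbon side, C4-C1 rises to a double bond, C7-C5 rises to a double bond, and C1-C7 drops to a single bond. You now have the diene `[CH2:5]=[CH:7]/[CH:1]=[CH:4]/C1CCC1`, an open chain running C4, C1, C7, C5.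

Where does the cyclobutyl group end up? It stays on C4, at the end of the chain opposite the methylene end C5. The C4-C1 double bond is drawn with that group and C7 trans to each other.

And the saddle point between these two ends? There the reacting atoms S9, O3, C5, C7, C1 and C4 form a ring of six atoms, and the transition state is exo.

At B3LYP-D3(BJ)/def2-SVP in the gas phase: electronic energies, counted from the minimum at the reactant end of the path; a bond's progress is the share made of its change in Wiberg bond order between the path's two ends. This step's barrier is 20.0 kcal/mol and its reaction energy +7.9 kcal/mol. The saddle point has C4-S9 at 2.39 Å (bond order 0.37) and C5-O3 at 1.92 Å (bond order 0.44). 56%: so far, on the mean, the two breaking bonds have come at the saddle point; over 276 steps of the class, computed alike, the median is 55%, and the middle eight tenths run from 53% to 57%: this step lies at the upper edge of that span, within a point of its end. Of these steps the half with a reaction energy of +7.3 kcal/mol or under has its saddle points at a median of 54%, the other half at 56%: in this class the bonds have come less far at the saddle points of the less uphill steps; this step is of the more uphill half. Its class beside two others computed alike, in the order of their median reaction energies; each gives that median and the median of how far the bonds have come at the saddle points: 342 steps of the kind an intramolecular Diels-Alder reaction: -36.4 kcal/mol, 35%; 88 steps of the kind a ring closure of an alpha-diazoimine to a 1,2,3-triazole: -20.4 kcal/mol, 20%; this step's own class, 276 steps: +7.3 kcal/mol, 55%. A next step of this step's class has 2 points to allow for around the class's median: eight of ten or more of its steps keep within that; less far the less uphill that next step is.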